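The question is how high the barrier of the step below stands, and what that number means when one saddle point can be quoted in several ways.

In `CN(C)[CH2:1]/[CH:5]=[CH:10]\[CH:11]=[CH:4]/[CH:3]=[CH2:6]>>CN(C)\[CH:1]=[CH:5]/[CH:10]=[CH:11]\[CH:4]=[CH:3]/[CH3:6]`, C1 carries the dimethylamino group and H1, C5 next to it opens a chain of three double bonds, and C6 is the methylene end of that chain. H1-C1 breaks and H1-C6 forms. C1-C5, C10-C11 and C4-C3 each rise to a double bond, while C5-C10, C11-C4 and C3-C6 each drop to a single bond. The step drawn here, read from left to right, is a [1,7]-sigmatropic hydrogen shift.

From the structures one would expect a helical path that brings C1 and C6 within reach of the same hydrogen. The forecaster reasoned that the drawn geometry of the chain would hold the two ends close together. It reasoned that the dimethylamino group would stabilise partial positive character at C1. The forecaster expected a barrier a little below that of the bare hydrocarbon. The forecaster reasoned that the product would gain an enamine conjugated with a diene. It reasoned that an internal double bond bearing a methyl group would replace a terminal one. The forecaster expected the inward-pointing dimethylamino and methyl groups to eat into that gain. It concluded that the shift should still release energy.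

Energies are given in electronic energy at ωB97M-V/def2-TZVP//B3LYP-D3(BJ)/def2-SVP in the gas phase, unless something else is named, and a barrier is counted from the reactant at its lowest located minimum. The calculation gives a 23.8 kcal/mol barrier in electronic energy above the reactant at its lowest located minimum at ωB97M-V/def2-TZVP//B3LYP-D3(BJ)/def2-SVP in the gas phase. The blind forecast of 21.0 kcal/mol for the barrier in electronic energy above the reactant at its lowest located minimum at ωB97M-V/def2-TZVP//B3LYP-D3(BJ)/def2-SVP in the gas phase was 2.8 kcal/mol too low.

That figure is the start of a series of kinds of energy. The next entry is a 21.4 kcal/mol barrier in electronic energy with zero-point energy above the reactant at its lowest located minimum at ωB97M-V/def2-TZVP//B3LYP-D3(BJ)/def2-SVP in the gas phase. Enthalpy brings a 20.5 kcal/mol barrier in enthalpy above the reactant at its lowest located minimum at ωB97M-V/def2-TZVP//B3LYP-D3(BJ)/def2-SVP in the gas phase. Passing to free energy leads to a 23.6 kcal/mol barrier in free energy (harmonic, 1 atm) above the reactant at its lowest located minimum at ωB97M-V/def2-TZVP//B3LYP-D3(BJ)/def2-SVP in the gas phase. The treatment of the low modes yields a 22.8 kcal/mol barrier in free energy (low modes after Grimme, 1 atm) above the reactant at its lowest located minimum at ωB97M-V/def2-TZVP//B3LYP-D3(BJ)/def2-SVP in the gas phase. The standard state says at which pressure or concentration each species is counted, and for a dissolved species that is a fixed concentration in place of a fixed gas pressure. On that footing the harmonic treatment yields a 23.6 kcal/mol barrier in free energy (harmonic, 1 M) above the reactant at its lowest located minimum at ωB97M-V/def2-TZVP//B3LYP-D3(BJ)/def2-SVP in the gas phase. The Grimme treatment of the low modes yields a 22.8 kcal/mol barrier in free energy (low modes after Grimme, 1 M) above the reactant at its lowest located minimum at ωB97M-V/def2-TZVP//B3LYP-D3(BJ)/def2-SVP in the gas phase.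

Now the level of theory, on unchanged geometries. With the saddle point and the minima on both sides kept as optimised at B3LYP-D3(BJ)/def2-SVP, the barrier in electronic energy above the reactant at its lowest located minimum in the gas phase comes to 17.3 kcal/mol at B3LYP-D3(BJ)/def2-SVP, 19.5 kcal/mol at B3LYP-D3(BJ)/6-31G(d), 21.7 kcal/mol at ωB97X-D/6-311+G(d,p), 19.3 kcal/mol at ωB97X-D/def2-SVP and 23.8 kcal/mol at ωB97M-V/def2-TZVP. Measured against the geometry's own level, going from B3LYP-D3(BJ)/def2-SVP to B3LYP-D3(BJ)/6-31G(d)//B3LYP-D3(BJ)/def2-SVP, in electronic energy in the gas phase, raises the barrier, counted from the reactant at its lowest located minimum, by 2.1 kcal/mol. In the same comparison, going from B3LYP-D3(BJ)/def2-SVP to ωB97X-D/def2-SVP//B3LYP-D3(BJ)/def2-SVP, in electronic energy in the gas phase, raises the barrier, counted from the reactant at its lowest located minimum, by 1.9 kcal/mol. Likewise, going from B3LYP-D3(BJ)/def2-SVP to ωB97X-D/6-311+G(d,p)//B3LYP-D3(BJ)/def2-SVP, in electronic energy in the gas phase, raises the barrier, counted from the reactant at its lowest located minimum, by 4.4 kcal/mol.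

The step leads on to the product. The path has a reaction energy in electronic energy between the minima at the two ends of the path at ωB97M-V/def2-TZVP//B3LYP-D3(BJ)/def2-SVP in the gas phase that comes to -8.7 kcal/mol. The step has a reaction energy in electronic energy between the minima at the two ends of the path at B3LYP-D3(BJ)/def2-SVP in the gas phase that comes to -11.0 kcal/mol. The two sides have a reaction energy in electronic energy between the separate, relaxed molecules of the two sides at ωB97M-V/def2-TZVP//B3LYP-D3(BJ)/def2-SVP in the gas phase that comes to -5.1 kcal/mol. The blind forecast of -5.0 kcal/mol for the reaction energy in electronic energy between the separate, relaxed molecules of the two sides at ωB97M-V/def2-TZVP//B3LYP-D3(BJ)/def2-SVP in the gas phase was 0.1 kcal/mol too high, which counts as a hit.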